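`CC(=O)/[CH:4]=[N+:7](/C)[O-:5].C[C:1](C)=[CH:6][N+](=O)[O-]`

Five atoms make up the ring in which the bonds change: C4, N7, O5, C6 and C1. I write the step out: `CC(=O)/[CH:4]=[N+:7](/C)[O-:5].C[C:1](C)=[CH:6][N+](=O)[O-]>>CC(=O)[C@@H:4]1[N:7](C)[O:5][C@H:6]([N+](=O)[O-])[C:1]1(C)C`. As drawn, from left to right, this step is a 1,3-dipolar cycloaddition of a nitrone to an alkene.

I read the drawing. C4 carries the acetyl group and N7 a methyl group. C1 carries two methyl groups, and C6 the nitro group. Two bonds form: C4-C1 and O5-C6. C4-N7 drops to a single bond. C1-C6 drops to a single bond. The saddle point I am looking at is exo, with the acetyl carbonyl group s-trans to the reacting C4-N7 double bond.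

Now the open questions. How high is the climb to that saddle point? Which kind of energy am I quoting when I say "the barrier"? What becomes of the figure as each term joins in? And where does the step end?

I need a convention before I quote anything. For this step, unless something else is named, barriers are counted from the separated molecules and given in electronic energy, in the gas phase, at ωB97M-V/def2-TZVP//B3LYP-D3(BJ)/def2-SVP. That is my starting point, and I stick with it. The calculation gives a 17.2 kcal/mol barrier at ωB97M-V/def2-TZVP//B3LYP-D3(BJ)/def2-SVP in the gas phase, in electronic energy, above the separated molecules.

Zero-point energy joins in next. I now have an 18.7 kcal/mol barrier at ωB97M-V/def2-TZVP//B3LYP-D3(BJ)/def2-SVP in the gas phase, in electronic energy with zero-point energy, above the separated molecules. I check the same move at the geometry level: the barrier, counted from the separated molecules, rises by 1.5 kcal/mol when electronic energy with zero-point energy takes the place of electronic energy at B3LYP-D3(BJ)/def2-SVP in the gas phase.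

Enthalpy is my next stop. The enthalpy of activation is the heat taken up at constant pressure in going from the reactants to the transition state. For this step I write down an 18.0 kcal/mol barrier at ωB97M-V/def2-TZVP//B3LYP-D3(BJ)/def2-SVP in the gas phase, in enthalpy, above the separated molecules. Again I check the move: the barrier, counted from the separated molecules, moves by 0.8 kcal/mol when enthalpy takes the place of electronic energy at B3LYP-D3(BJ)/def2-SVP in the gas phase: the two values count as about the same.

Free energy comes next, and I begin with the harmonic treatment. Here I get a 33.4 kcal/mol barrier at ωB97M-V/def2-TZVP//B3LYP-D3(BJ)/def2-SVP in the gas phase, in free energy (harmonic, 1 atm), above the separated molecules. The barrier, counted from the separated molecules, rises by 16.2 kcal/mol when free energy (harmonic, 1 atm) takes the place of electronic energy at B3LYP-D3(BJ)/def2-SVP in the gas phase.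

Now I change the treatment of the low modes. The computed figure is a 33.4 kcal/mol barrier at ωB97M-V/def2-TZVP//B3LYP-D3(BJ)/def2-SVP in the gas phase, in free energy (low modes after Grimme, 1 atm), above the separated molecules.

Then I change the standard state, harmonic treatment again. I note a 31.5 kcal/mol barrier at ωB97M-V/def2-TZVP//B3LYP-D3(BJ)/def2-SVP in the gas phase, in free energy (harmonic, 1 M), above the separated molecules. The barrier, counted from the separated molecules, rises by 14.3 kcal/mol when free energy (harmonic, 1 M) takes the place of electronic energy at B3LYP-D3(BJ)/def2-SVP in the gas phase. With both changes in place, I note a 31.5 kcal/mol barrier at ωB97M-V/def2-TZVP//B3LYP-D3(BJ)/def2-SVP in the gas phase, in free energy (low modes after Grimme, 1 M), above the separated molecules.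

That leaves the end of the path. The step shows a -14.9 kcal/mol reaction energy at B3LYP-D3(BJ)/def2-SVP in the gas phase, in electronic energy, between the minima at the two ends of the path. It shows a -24.9 kcal/mol reaction energy at ωB97M-V/def2-TZVP//B3LYP-D3(BJ)/def2-SVP in the gas phase, in electronic energy, between the minima at the two ends of the path.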